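`CO[c:3]1[cH:8][cH:2]o[cH:7]1.FC(F)(F)[CH:6]=[O:4]`

Bonds first. C2-C6 forms and C7-O4 forms. Those are the two new bonds. I start from the furan `CO[c:3]1[cH:8][cH:2]o[cH:7]1` and the aldehyde `FC(F)(F)[CH:6]=[O:4]`. C2 and C7 are the two ring carbons next to the furan oxygen. C6 is the aldehyde carbon and carries the trifluoromethyl group. O4 is its oxygen.

Now the bonds that only change their order. C2-C8 drops to a single bond. C3-C7 drops to a single bond. C6-O4 drops to a single bond. C8-C3 rises to a double bond, and C3 keeps its methoxy group. I write the product as `CO[C:3]1=[CH:8][C@H:2]2O[C@@H:7]1[O:4][C@@H:6]2C(F)(F)F`. The old furan oxygen now bridges C2 and C7, so the product is bicyclic.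

At the saddle point the reacting atoms C2, C8, C3, C7, O4 and C6 form a ring of six atoms, and the arrangement is exo. The geometries of the saddle point and of the minima on both sides were optimised at B3LYP-D3(BJ)/def2-SVP. All the other levels are single points on those geometries.

What do I want to know? How high is the barrier at the geometry's own level? What does each other level do to that number?

I fix the convention once: what follows is electronic energy at B3LYP-D3(BJ)/def2-SVP in the gas phase wherever nothing else is named, with each barrier counted from the separated molecules.

I take the shifts one level at a time, beginning with the same method in the other basis set. Going from B3LYP-D3(BJ)/def2-SVP to B3LYP-D3(BJ)/def2-TZVP//B3LYP-D3(BJ)/def2-SVP, in electronic energy in the gas phase, raises the barrier, counted from the separated molecules, by 3.8 kcal/mol. Next level. Going from B3LYP-D3(BJ)/def2-SVP to M06-2X/def2-TZVP//B3LYP-D3(BJ)/def2-SVP, in electronic energy in the gas phase, raises the barrier, counted from the separated molecules, by 3.4 kcal/mol. Next. Going from B3LYP-D3(BJ)/def2-SVP to PBE0-D3(BJ)/def2-TZVP//B3LYP-D3(BJ)/def2-SVP, in electronic energy in the gas phase, moves the barrier, counted from the separated molecules, by 0.8 kcal/mol, which counts as about the same. Then the last two levels. Going from B3LYP-D3(BJ)/def2-SVP to ωB97M-V/def2-TZVP//B3LYP-D3(BJ)/def2-SVP, in electronic energy in the gas phase, raises the barrier, counted from the separated molecules, by 2.5 kcal/mol. And going from B3LYP-D3(BJ)/def2-SVP to ωB97X-D/6-311+G(d,p)//B3LYP-D3(BJ)/def2-SVP, in electronic energy in the gas phase, raises the barrier, counted from the separated molecules, by 3.2 kcal/mol.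

Now the barriers themselves, in the same order of levels. For this saddle point the barrier in electronic energy above the separated molecules in the gas phase, always with the saddle point and the minima on both sides as optimised at B3LYP-D3(BJ)/def2-SVP, comes to 13.1 kcal/mol at B3LYP-D3(BJ)/def2-SVP, 16.8 kcal/mol at B3LYP-D3(BJ)/def2-TZVP, 16.5 kcal/mol at M06-2X/def2-TZVP, 12.3 kcal/mol at PBE0-D3(BJ)/def2-TZVP, 15.6 kcal/mol at ωB97M-V/def2-TZVP and 16.3 kcal/mol at ωB97X-D/6-311+G(d,p).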